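What the forecaster could see were the two structures, the bonds that change, the level and the medium. What it could not see was any number from the calculation. The question it faced was how this molecule would get from one side of the arrow to the other.

The reaction as drawn is `COC(=O)C[C:5]1=[CH:3][C@:7](C)([C:6](=O)OC)[CH:2]=[CH:4]1>>COC(=O)C[C:5]1=[CH:4][CH:2]=[C:7](C)[C@H:3]1[C:6](=O)OC`. As drawn, from left to right, this step is a [1,5]-sigmatropic shift of an acyl group around a cyclopentadiene ring.

What do the structures themselves say? The ring of the reactant holds five carbons: C7, C3, C5, C4 and C2. C7 carries a methyl group and an ester group, and C6 is the carbonyl carbon of that ester group. C3-C5 and C4-C2 are the ring's two double bonds. C5 carries a methylene group that leads to a second ester group. In the product, C3 holds one hydrogen and the migrated ester group, while C7 keeps its methyl group. C6-C7 breaks and C6-C3 forms. C7-C2 rises to a double bond, and so does C5-C4. C3-C5 drops to a single bond, and so does C4-C2.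

What could be reasoned from this alone? The forecaster pictured C6 sliding from C7 to the neighbouring ring carbon C3. It reasoned that the carbonyl carbon could accept electron density from the ring while partly bonded to both ring carbons. That would ease the shift of the ester group. The forecaster mistakenly judged that the product would have a better conjugated diene, when that diene is only more substituted. On the forecaster's premise, the step should then run modestly downhill. From that the forecaster inferred a transition state roughly midway between the two ends. It expected both bonds to C6 to be stretched at that point, C6-C7 somewhat shorter than C6-C3. The forecaster guessed a definite barrier from the same reasoning.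

Now to the calculation, and first to the kind of point that lies between the two sides. The search ends at a saddle point with a single imaginary frequency of 612i cm-1. The path has a single stage. In the motion across the saddle, C6-C3 makes up 54% of the stretching of the two forming and breaking bonds in the imaginary mode, and C6-C7 makes up 46% of the stretching of the two forming and breaking bonds in the imaginary mode.

How long are the two bonds to C6 at that saddle? For the bond that breaks, the calculation has C6-C7 at 1.53 Å at the reactant end of the path and C6-C7 at 1.88 Å at the transition state. The forecast of 2.10 Å for C6-C7 is 0.22 Å longer than the calculated value. For the bond that forms, the optimised structures give C6-C3 at 1.52 Å at the product end of the path and C6-C3 at 1.86 Å at the transition state. The forecast of 2.22 Å for C6-C3 is 0.36 Å longer than the calculated value. Side by side, C6-C3 at the transition state, 1.86 Å, and C6-C7, 1.88 Å, are about the same.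

The next question concerns the electrons in these bonds. By bond order is meant the Wiberg bond order in the IAO basis, by charge the IAO charge, at B3LYP-D3(BJ)/def2-SVP. With that yardstick, where do the bonds of the ring stand? One pair carries a bond order of 1.29 for C7-C2 at the transition state and a bond order of 1.38 for C5-C4. The other pair carries a bond order of 1.33 for C3-C5 and a bond order of 1.48 for C4-C2. And the bonds to C6? They come to a bond order of 0.44 for C6-C3 and a bond order of 0.45 for C6-C7. Measured against the two ends, C6-C3 has covered 46% of the way to its product bond order, and C6-C7 has covered 51% of the way to its product bond order. The two forming and breaking bonds have made 49% of their change in bond order on average. The blind forecast that the transition state would be central holds: this is a central transition state.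

Energies come next, and what follows is enthalpy at ωB97X-D/def2-SVP on geometries from B3LYP-D3(BJ)/def2-SVP in the gas phase wherever nothing else is named, with each barrier counted from the reactant at its lowest located minimum. How do the two sides of the arrow compare? The calculation arrives at a reaction energy in enthalpy between the separate, relaxed molecules of the two sides at ωB97X-D/def2-SVP//B3LYP-D3(BJ)/def2-SVP in the gas phase that comes to -6.6 kcal/mol.

What does a surrounding medium do to the barrier? Going from the gas phase to the SMD (solvation model based on density) continuum model of toluene at B3LYP-D3(BJ)/def2-SVP, in electronic energy, moves the barrier, counted from the reactant at its lowest located minimum, by 0.7 kcal/mol, which counts as about the same. For the polar medium, going from the gas phase to the SMD (solvation model based on density) continuum model of acetonitrile at B3LYP-D3(BJ)/def2-SVP, in electronic energy, raises the barrier, counted from the reactant at its lowest located minimum, by 1.3 kcal/mol.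

That leaves the climb itself, from the reactant to the saddle point. How high is it? Keeping the structures of the saddle point and of the minima on both sides as B3LYP-D3(BJ)/def2-SVP gave them, the barrier in enthalpy above the reactant at its lowest located minimum in the gas phase is 24.0 kcal/mol at B3LYP-D3(BJ)/def2-SVP, 24.4 kcal/mol at B3LYP-D3(BJ)/6-31G(d), 25.5 kcal/mol at M06-2X/def2-TZVP, 24.3 kcal/mol at PBE0-D3(BJ)/def2-TZVP and 25.5 kcal/mol at ωB97X-D/def2-SVP. The blind forecast of 28.0 kcal/mol for the barrier in enthalpy above the reactant at its lowest located minimum at ωB97X-D/def2-SVP//B3LYP-D3(BJ)/def2-SVP in the gas phase lies 2.5 kcal/mol over the calculated value.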